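The starting ring, `O=[S@@:5]1[CH2:8][C:1](Br)=[CH:2][CH2:7][O:6]1`, holds six atoms. S5 carries an extra oxygen by a double bond, and it is tied to the methylene carbon C8 on one side and to the ring oxygen O6 on the other. O6 is joined to a second methylene carbon, C7. Bromine sits on C1, right next to C8, and the ring's one carbon-carbon double bond links C1 and C2.

The whole step is drawn as `O=[S@@:5]1[CH2:8][C:1](Br)=[CH:2][CH2:7][O:6]1>>O=[S:5]=[O:6].Br[C:1](=[CH2:8])[CH:2]=[CH2:7]`. C8-S5 breaks and C7-O6 breaks. C8-C1 and C2-C7 each rise to a double bond, O6-S5 rises to a double bond, and C1-C2 drops to a single bond. The step drawn here, read from left to right, is a retro-hetero-Diels-Alder loss of sulfur dioxide from a sultine to a diene.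

From these structures alone, the forecaster reasoned that the ester link through sulfur and oxygen was weak. It thought the bond to C8 was polarizable, and it expected the bond to C7 to ionize easily. Both breaking bonds should gain conjugation as they stretched. The forecaster assumed that the bromine would slightly stabilize the diene. Sulfur dioxide was thought to be a very stable small fragment. The forecaster reasoned that two new carbon-carbon double bonds and a strong sulfur-oxygen double bond would pay for two lost single bonds only in part, so the step should be uphill in electronic energy.

Now for the calculation. For everything that comes next, barriers are counted from the reactant at its lowest located minimum; unless something else is named they are given in electronic energy, in the gas phase, at ωB97M-V/def2-TZVP//B3LYP-D3(BJ)/def2-SVP. The climb to the saddle point comes out as a barrier of 26.5 kcal/mol in electronic energy above the reactant at its lowest located minimum at ωB97M-V/def2-TZVP//B3LYP-D3(BJ)/def2-SVP in the gas phase. The blind forecast of 27.0 kcal/mol for the barrier in electronic energy above the reactant at its lowest located minimum at ωB97M-V/def2-TZVP//B3LYP-D3(BJ)/def2-SVP in the gas phase lies 0.5 kcal/mol over the calculated value and counts as a hit.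

A synthetic chemist seldom stops at the bare electronic energy, so the other kinds of energy are worth walking through. The first stop is a barrier of 24.5 kcal/mol in electronic energy with zero-point energy above the reactant at its lowest located minimum at ωB97M-V/def2-TZVP//B3LYP-D3(BJ)/def2-SVP in the gas phase. The enthalpy of activation is the heat content of the saddle point minus that of the reactant, with vibrational and thermal energy counted on both sides. The calculation has a barrier of 24.7 kcal/mol in enthalpy above the reactant at its lowest located minimum at ωB97M-V/def2-TZVP//B3LYP-D3(BJ)/def2-SVP in the gas phase. Next comes a barrier of 24.3 kcal/mol in free energy (harmonic, 1 atm) above the reactant at its lowest located minimum at ωB97M-V/def2-TZVP//B3LYP-D3(BJ)/def2-SVP in the gas phase. A different handling of the soft vibrations gives a barrier of 24.3 kcal/mol in free energy (low modes after Grimme, 1 atm) above the reactant at its lowest located minimum at ωB97M-V/def2-TZVP//B3LYP-D3(BJ)/def2-SVP in the gas phase. A change of standard state then gives a barrier of 24.3 kcal/mol in free energy (low modes after Grimme, 1 M) above the reactant at its lowest located minimum at ωB97M-V/def2-TZVP//B3LYP-D3(BJ)/def2-SVP in the gas phase.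

The method can be changed too, with the atoms left where they are. Keeping the structures of the saddle point and of the minima on both sides as B3LYP-D3(BJ)/def2-SVP gave them, the barrier in electronic energy above the reactant at its lowest located minimum in the gas phase is 21.6 kcal/mol at B3LYP-D3(BJ)/def2-SVP, 17.0 kcal/mol at B3LYP-D3(BJ)/def2-TZVP, 27.4 kcal/mol at PBE0-D3(BJ)/def2-SVP, 29.9 kcal/mol at ωB97X-D/def2-SVP and 26.5 kcal/mol at ωB97M-V/def2-TZVP. Taking each against the method behind the geometries, going from B3LYP-D3(BJ)/def2-SVP to B3LYP-D3(BJ)/def2-TZVP//B3LYP-D3(BJ)/def2-SVP, in electronic energy in the gas phase, lowers the barrier, counted from the reactant at its lowest located minimum, by 4.6 kcal/mol. In the other direction, going from B3LYP-D3(BJ)/def2-SVP to PBE0-D3(BJ)/def2-SVP//B3LYP-D3(BJ)/def2-SVP, in electronic energy in the gas phase, raises the barrier, counted from the reactant at its lowest located minimum, by 5.8 kcal/mol. Likewise, going from B3LYP-D3(BJ)/def2-SVP to ωB97X-D/def2-SVP//B3LYP-D3(BJ)/def2-SVP, in electronic energy in the gas phase, raises the barrier, counted from the reactant at its lowest located minimum, by 8.3 kcal/mol.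

That leaves where the step ends. The path closes with a 6.9 kcal/mol reaction energy in electronic energy between the minima at the two ends of the path at ωB97M-V/def2-TZVP//B3LYP-D3(BJ)/def2-SVP in the gas phase. The calculation also has a 9.8 kcal/mol reaction energy in electronic energy between the minima at the two ends of the path at B3LYP-D3(BJ)/def2-SVP in the gas phase. The products, once apart, show a 9.0 kcal/mol reaction energy in electronic energy between the separate, relaxed molecules of the two sides at ωB97M-V/def2-TZVP//B3LYP-D3(BJ)/def2-SVP in the gas phase. For the energy of the whole step, the blind forecast of 9.0 kcal/mol for the reaction energy in electronic energy between the separate, relaxed molecules of the two sides at ωB97M-V/def2-TZVP//B3LYP-D3(BJ)/def2-SVP in the gas phase is exactly the calculated value and counts as a hit.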